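In the step `C[C@@H:1]1[S:3][CH:8]=[C:7]1[N+](=O)[O-]>>C/[CH:1]=[C:7](\[N+](=O)[O-])[CH:8]=[S:3]`, one bond has to be broken, S3-C1, and no bond has to be made between atoms that were apart. Among atoms that stay joined, S3-C8 rises to a double bond, C7-C1 rises to a double bond, and C8-C7 drops to a single bond. The step drawn here, read from left to right, is a four-electron ring opening of a 2H-thiete.

The reactant is a four-membered ring of one sulfur atom and three carbon atoms. S3 is bonded to C1 and to C8, and C7 stands between C8 and C1 in the ring. C1 is a saturated stereocentre that carries a methyl group and a hydrogen, C7 carries the nitro group, and C8 carries a hydrogen. C8 and C7 share the one double bond of the ring.

In the drawn product the ring is gone. An open chain runs from the methyl group over C1, C7 and C8 to S3, which stands at its end, and the nitro group stays on C7. C1 is no longer a stereocentre. C7-C1 and S3-C8 are the two double bonds of the chain, and C8-C7 lies between them.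

The one bond that breaks is the bond to follow along the path. The path has a single stage. Unless something else is named, an energy here is an electronic energy at B3LYP-D3(BJ)/def2-SVP in the gas phase, and a barrier is counted from the minimum at the reactant end of the path. By bond order is meant the Wiberg bond order in the IAO basis.

The bond to look at is S3-C1, the ring bond between sulfur and the methyl-bearing carbon. At 4% of the stretch of the path in which the bonds change the electronic energy at B3LYP-D3(BJ)/def2-SVP in the gas phase is 8.3 kcal/mol above the minimum at the reactant end of the path, with S3-C1 at 2.06 Å (bond order 0.90).

Where does the transition state lie? The transition state comes at 57% of the stretch of the path in which the bonds change. How far has the bond change come there? Judged by how far the bond change has come at the transition state, 51% (under 40% early, over 60% late), the transition state is central; the per cent of the stretch says where it lies on the way, which is another measure. Where along the stretch is S3-C1 half changed? S3-C1 is half changed at 57% of the stretch of the path in which the bonds change.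

How high is the barrier of the step? The path carries a 20.4 kcal/mol barrier in electronic energy above the minimum at the reactant end of the path at B3LYP-D3(BJ)/def2-SVP in the gas phase. Beside it stands a 27.2 kcal/mol barrier in electronic energy above the minimum at the reactant end of the path at ωB97M-V/def2-TZVP//B3LYP-D3(BJ)/def2-SVP in the gas phase.

What do the length and the bond order of S3-C1 come to at the transition state? At 57% of the stretch of the path in which the bonds change the electronic energy at B3LYP-D3(BJ)/def2-SVP in the gas phase is 20.4 kcal/mol above the minimum at the reactant end of the path, with S3-C1 at 2.52 Å (bond order 0.53). The point at 57% of that stretch is not the path's end: its energy stands 23.7 kcal/mol above the minimum at the product end of the path. The calculation gives a -3.3 kcal/mol reaction energy in electronic energy between the minima at the two ends of the path at B3LYP-D3(BJ)/def2-SVP in the gas phase. This step's reaction energy is better taken from ωB97M-V/def2-TZVP, which on the same geometries gives +2.0 kcal/mol. In electronic energy the path therefore ends above its start, not below. A path's ends need not be the lowest conformers: between the lowest located minima of the two sides, ωB97M-V/def2-TZVP gives an electronic reaction energy of +1.9 kcal/mol.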